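`[BH3-:3][NH3+:6].C/[N:5]=[CH:2]/c1ccco1`

Which of the bonds H6-N5, H3-C2, H6-N6 and B3-H3 have to be made, and which broken, in `[BH3-:3][NH3+:6].C/[N:5]=[CH:2]/c1ccco1>>[BH2:3][NH2:6].C[NH:5][CH2:2]c1ccco1`? The step drawn here, read from left to right, is a transfer of two hydrogens from an amine borane to an imine.

Two bonds form, H6-N5 and H3-C2, and two break, H6-N6 and B3-H3. The molecule that gives up the hydrogens is ammonia borane, `[BH3-:3][NH3+:6]`. Boron B3 and nitrogen N6 are joined to each other, and the structure is drawn with a formal negative charge on B3 and a formal positive charge on N6. B3 carries three hydrogens, H3 among them, and N6 carries three hydrogens, H6 among them. The molecule that takes up the hydrogens is `C/[N:5]=[CH:2]/c1ccco1`. Its C2-N5 bond is drawn double. N5 bears a methyl group and carries no hydrogen. C2 bears one hydrogen and a furan ring, attached through the ring carbon next to the ring oxygen. That ring has five members, four carbons and one oxygen, and its bonds are the same on both sides of the arrow.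

H6 passes from nitrogen N6 to nitrogen N5, H3 passes from boron B3 to carbon C2, and C2-N5 drops to a single bond. The products are `[BH2:3][NH2:6]` and `C[NH:5][CH2:2]c1ccco1`. In the amine, N5 now bears the former H6, and C2 is a methylene carbon that bears the former H3 as its second hydrogen. In aminoborane, B3 and N6 each bear two hydrogens, and the formal charges drawn on the left are gone.

In this class two molecules meet at the saddle point; level, geometries and harmonic frequencies: B3LYP-D3(BJ)/def2-SVP, gas phase; both barriers count from the separated molecules. The energy that vibrations keep at absolute zero, the zero-point energy, differs between starting point and saddle point: that difference is added. A correction of -1.9 kcal/mol leads from 6.7 kcal/mol in electronic energy to 4.8 kcal/mol with zero-point energy. Four in five of 49 counted reactions of the class show a correction from -1.9 kcal/mol to -0.8 kcal/mol, median -1.3 kcal/mol. Among these reactions a correction of -1.3 kcal/mol brought the electronic barrier to the one with zero-point energy, within a margin of 0.6 kcal/mol, in at least four cases in five. Here: 5.4 kcal/mol with the median correction, 4.8 kcal/mol by the calculation: 0.6 kcal/mol apart, inside the margin. On the same geometries the more reliable ωB97M-V/def2-TZVP gives this step an electronic barrier of 13.8 kcal/mol.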